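Study notes on this step, for later. The alkyne partner first, `C[C:5]#[CH:2]`: C5 is the inner carbon of the triple bond and carries the methyl group, and C2 is the terminal carbon with its own hydrogen. The two ends of the triple bond are therefore different. Now the other partner, `N#CC[S:6][OH:4]`: S6 carries a methylene group, and that methylene bears the cyano group, so one carbon separates the cyano group from S6. S6 is also bonded to O4, and O4 holds H4.

The step as drawn: `C[C:5]#[CH:2].N#CC[S:6][OH:4]>>C[C:5](=[CH2:2])[S@:6](CC#N)=[O:4]`

As drawn, from left to right, this step is a syn addition of a sulfenic acid to an alkyne over five centres, giving the vinyl sulfoxide.

Reading the two sides against each other, C2-H4 forms, C5-S6 forms and O4-H4 breaks: two bonds made, one broken. H4 goes from O4 to C2, and S6 takes C5 as a new neighbour while O4 stays on S6. On the right-hand side, C5 holds the methyl group, S6 and a double bond to C2. C2 has become a methylene end, with its own hydrogen and the former H4. S6 holds O4 (now by a double bond), C5 and the methylene with the cyano group, and the drawing gives S6 a defined configuration. The methyl group and the cyano-bearing methylene stay where they were on both sides of the drawing.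

What I want from the calculation: where the transition state lies on the path, how the three bonds stand there, and how high it is.

The level is B3LYP-D3(BJ)/def2-SVP in the gas phase, the energies are given in electronic energy and a barrier is counted from the complex of the two partners, unless something else is named. By bond order is meant the Wiberg bond order in the IAO basis. The path has a single stage.

Where does the transition state lie? The transition state comes at 42% of the stretch of the path in which the bonds change.

At that point, how long are C2-H4, C5-S6 and O4-H4, and what bond orders do they carry? Once 42% of the stretch of the path in which the bonds change lies behind, the electronic energy at B3LYP-D3(BJ)/def2-SVP in the gas phase has come to 19.5 kcal/mol above the complex of the two partners; C2-H4 measures 1.37 Å (bond order 0.43), C5-S6 measures 2.48 Å (0.32), O4-H4 measures 1.22 Å (0.45).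

How high is the barrier? The climb comes out as a 19.5 kcal/mol barrier in electronic energy above the complex of the two partners at B3LYP-D3(BJ)/def2-SVP in the gas phase. Beside it stands a 23.5 kcal/mol barrier in electronic energy above the complex of the two partners at ωB97M-V/def2-TZVP//B3LYP-D3(BJ)/def2-SVP in the gas phase.

Is this transition state early, central or late? At the transition state the three forming and breaking bonds stand, on average, at 42% of their change in bond order; under 40% counts as early and over 60% as late, so it is central; the per cent of the stretch measures something else, the place on the way.

Next stop on the path: C2-H4, C5-S6 and O4-H4 again. Once 96% of the stretch of the path in which the bonds change lies behind, the electronic energy at B3LYP-D3(BJ)/def2-SVP in the gas phase has come to 6.0 kcal/mol below the complex of the two partners; C2-H4 measures 1.10 Å (bond order 0.89), C5-S6 measures 2.04 Å (0.75), O4-H4 measures 1.99 Å (0.04). The point at 96% of that stretch is not the path's end: its energy stands 8.3 kcal/mol above the minimum at the product end of the path. The calculation gives a reaction energy that comes to -14.3 kcal/mol in electronic energy between the minima at the two ends of the path at B3LYP-D3(BJ)/def2-SVP in the gas phase.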